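`C/[C:5](N)=[N:9]/[CH:3](C)[N:8](C)C`

A methyl group and an amino group sit on C5, and a methyl group, one hydrogen and a dimethylamino group sit on C3, the carbon on the other side of N9 from C5: `C/[C:5](N)=[N:9]/[CH:3](C)[N:8](C)C>>C[C:5](N)(/[N:9]=[CH:3]/C)[N:8](C)C`. The class of this step gathers steps that start from one molecule, drawn from a public data set and recomputed alike, in each of which, as here, a carbon-nitrogen bond forms, a carbon-nitrogen bond breaks, a carbon-nitrogen single bond becomes a double bond and a carbon-nitrogen double bond becomes a single bond. Of a structure only the changing bonds, and which of them have an atom in common, decide on membership; 10 non-hydrogen atoms is the largest member's size. The reactant is an amidine, in which C5 is bound to two nitrogens, the amino nitrogen and N9, by a single and a double bond. C3 is likewise bound to two nitrogens, N9 and N8, both by single bonds. N8 is a tertiary amine nitrogen: two methyl groups and C3 are its three substituents, and it bears no hydrogen. The step carries this dimethylamino group from C3 to C5. N8-C5 forms and C3-N8 breaks in the same step, while C5-N9 drops to a single bond and C3-N9 rises to a double bond. At the saddle point the reacting atoms C3, N8, C5 and N9 form a ring of four atoms. The product is an imine, with its new double bond between N9 and C3, and C5 now bears three nitrogens beside its methyl group. Electronic energies in the gas phase, barriers from the minimum at the reactant end of the path; both levels on geometries from B3LYP-D3(BJ)/def2-SVP. At B3LYP-D3(BJ)/def2-SVP this step's barrier is 58.7 kcal/mol, at ωB97M-V/def2-TZVP 56.2 kcal/mol: a move by -2.5 kcal/mol. For that change the class's median is -1.3 kcal/mol over 116 steps computed alike; eight of ten lie between -3.4 kcal/mol and +0.4 kcal/mol; this step lies inside that span. Here the allowance outweighs the class's median move, -1.3 kcal/mol; what carries over to a next step computed alike is the barrier at B3LYP-D3(BJ)/def2-SVP plus the class's median, with an allowance of 2.1 kcal/mol, as an estimate of the barrier at ωB97M-V/def2-TZVP: the sum lay that near in eight of ten or more of the steps counted. If nothing is added, this step's barrier at B3LYP-D3(BJ)/def2-SVP is 2.5 kcal/mol off the one at ωB97M-V/def2-TZVP; once the median is added the distance is 1.2 kcal/mol (the sum: 57.4 kcal/mol): within the allowance. The 116 steps counted include this step.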